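In the substrate, `CN[CH:5]CC1=CCCCc2onc(O)c21`, C5 carries one hydrogen, a methylamino group and a methylene group, and it is drawn as a radical carbon. That methylene group links it to a ring alkene carbon. The ring in question has seven carbon atoms and is fused to a five-membered ring with neighbouring oxygen and nitrogen atoms and a hydroxy group.

In the methyl acrylate, `COC(=O)[CH:6]=[CH2:1]`, C6 carries the ester group and C1 is the methylene end of the double bond.

Which bonds change? The product is `CN[C@H:5](CC1=CCCCc2onc(O)c21)[CH2:1][CH:6]C(=O)OC`. C5-C1 forms, and C1-C6 turns into a single bond. The radical carbon in the product is C6, right beside the ester group, while both rings appear unchanged. What happens here is an addition of a carbon radical to an alkene bearing an acceptor group.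

How far apart are C5 and C1 at the saddle point, and how long is C1-C6 there? The optimised structure has C5-C1 of length 2.36 Å at the transition state and a C1-C6 distance of 1.36 Å at the saddle point.

What do these distances look like on either side of it? The double bond of the methyl acrylate has C1-C6 at 1.32 Å at the path's reactant end. The new bond shows C5-C1 at 1.57 Å at the path's end, next to a C1-C6 distance of 1.48 Å at the end of the path.

How high is the climb to this saddle point, and where does the step finish? For the energies, the zero is the complex of the two partners, with gas-phase free energy (low modes after Grimme, 298 K, 1 atm). Geometries and energies are those of the neural network potential OrbMol v2. In the calculation this addition has a barrier of 4.1 kcal/mol. Across the whole step comes a -13.1 kcal/mol reaction energy, between the path's two minima. One arrangement and conformer of the partners was followed, and a lower one may exist. The potential aims to copy ωB97M-V with def2-TZVPD.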